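What happens, bond by bond, when this alcohol meets this carbonyl oxide?

Start at the reactant end of the path, where every bond stands as drawn on the left of the reaction: `[CH2:3]=[O+:7][O-:1].Fc1cccc(CCCC[OH:9])c1>>Fc1cccc(CCCC[O:9][CH2:3][O:7][OH:1])c1`. Take the left side one molecule at a time. In the carbonyl oxide, C3 is a methylene carbon with a double bond to O7. O7 carries the formal positive charge and is joined to O1, which carries the formal negative charge. In the alcohol, a chain of four carbons links a benzene ring bearing fluorine to O9, and O9 holds H9. On the right, the chain runs on from O9 through C3 and O7 to O1, which now holds the former H9, and neither of those oxygens carries a charge.

The step drawn here, read from left to right, is an addition of the O-H bond of a single water or alcohol molecule across a carbonyl oxide, computed in the gas phase.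

Now lay the two sides against each other and list what must change. O9 gains C3 as a partner, so C3-O9 forms. H9 changes its oxygen, so O9-H9 breaks and O1-H9 forms. That makes two bonds that form and one that breaks. In the drawing, C3-O7 drops to a single bond.

Two conventions will help with what comes next. Unless the sentence names something else, read every energy as electronic energy at B3LYP-D3(BJ)/def2-SVP in the gas phase and every barrier as measured from the complex of the two partners. Also, bond orders are Wiberg bond orders in the IAO basis.

Now we can walk along the path from the reactant end. Where on the path does the transition state lie? The transition state lies at 25% of the stretch of the path in which the bonds change. Look at C3, O9, O1 and H9 there: at 25% of the stretch of the path in which the bonds change, the electronic energy at B3LYP-D3(BJ)/def2-SVP in the gas phase is 2.3 kcal/mol above the complex of the two partners, with C3-O9 at 2.05 Å (bond order 0.31), O1-H9 at 1.64 Å (0.18), O9-H9 at 1.02 Å (0.69).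

How high is the barrier? The climb comes out as a 2.3 kcal/mol barrier in electronic energy above the complex of the two partners at B3LYP-D3(BJ)/def2-SVP in the gas phase. Beside it stands a 1.8 kcal/mol barrier in electronic energy above the complex of the two partners at ωB97M-V/def2-TZVP//B3LYP-D3(BJ)/def2-SVP in the gas phase.

How far have the bonds changed at the transition state? At the transition state the three forming and breaking bonds stand, on average, at 16% of their change in bond order; under 40% counts as early and over 60% as late, so it is early; the per cent of the stretch measures something else, the place on the way.

Among C3-O9, O1-H9 and O9-H9, which has come further at the transition state? At the transition state, C3-O9 is further along than O1-H9, and at the transition state, C3-O9 is further along than O9-H9. O9-H9 and O1-H9 are about equally far along at the transition state.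

Do O1-H9 and O9-H9 change together or one after the other? Along the path O1-H9 and O9-H9 change together. The path runs in one stage.

Then look once more at C3-O9, O1-H9 and O9-H9: at 95% of the stretch of the path in which the bonds change, the electronic energy at B3LYP-D3(BJ)/def2-SVP in the gas phase is 36.2 kcal/mol below the complex of the two partners, with C3-O9 at 1.41 Å (bond order 0.96), O1-H9 at 0.98 Å (0.79), O9-H9 at 1.82 Å (0.07).

From the point at 95% of that stretch the energy has 4.5 kcal/mol yet to fall to the minimum at the product end of the path. The calculation gives a reaction energy of -40.7 kcal/mol in electronic energy between the minima at the two ends of the path at B3LYP-D3(BJ)/def2-SVP in the gas phase.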